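`c1c2c(ccc1)c[c:2](s2)[NH:6][C:1]([c:4]1ccc([N+]([O-])=O)o1)=[O:3]`

A furan ring and a benzothiophene, the latter a benzene ring fused to a thiophene ring, are joined through an amide link. The furan bears a nitro group on the carbon flanking its ring oxygen opposite C4, and C4 bonds to the carbonyl carbon C1. The amide nitrogen N6 bonds to C1, to H6 and to C2, the thiophene carbon beside sulfur. Drawn out, the molecule reads `c1c2c(ccc1)c[c:2](s2)[NH:6][C:1]([c:4]1ccc([N+]([O-])=O)o1)=[O:3]`. The motion is a rotation about the bond from carbon to nitrogen of an N-aryl amide. The axis is C1-N6. At its carbon end sit O3 and the nitrofuran, through C4; at its nitrogen end sit H6 and the benzothiophene, through C2. The drawing gives connections alone and leaves several matters open. Which group stands on the side of O3 at each end of the motion? How far does the axis bond stretch on the way over, and does N6 fold out of its plane? Do the neighbouring bonds C1-O3 and C1-C4 respond? Does the benzothiophene stay still on its own bond, N6-C2? What does the passage cost, and do the ends lie level? Behind the geometries and energies stands OrbMol v2 (a neural network potential). The sides come before the angles. In the first minimum C2 stands on the side of O3, and in the second minimum H6 does. At the transition state C2 and H6 straddle the carbonyl plane and lean toward O3. At the saddle point the torsion angle O3-C1-N6-H6 comes to 72°; it is about -175° in the first minimum and about 5° in the second minimum. In the first minimum the dihedral angle O3-C1-N6-C2 is about 0°, at the saddle point -60°, in the second minimum about -165°. The bonds and the nitrogen come next. C1-N6 runs from 1.37 Å in the first minimum to 1.44 Å at the saddle point and to 1.38 Å in the second minimum. The sum of the three bond angles at N6 is 360° in the first minimum, about 340° in the transition state and 359° in the second minimum. C1-O3 moves from 1.21 Å in the first minimum to 1.20 Å in the transition structure and to 1.21 Å in the second minimum. C1-C4 moves from 1.49 Å through 1.47 Å in the transition state to 1.49 Å. OrbMol v2 imitates ωB97M-V/def2-TZVPD. A turn about N6-C2 comes with the motion. Barriers count from the starting minimum, in gas-phase electronic energy, unless noted. The rotation takes a climb of 12.8 kcal/mol in electronic energy to the saddle point and a free energy barrier of 12.6 kcal/mol at 298 K and one atmosphere (low modes treated after Grimme). The path was traced from one starting conformer. The end minus the start comes to 0.9 kcal/mol in electronic energy, and the two count as level. The free energy of the step at 298 K comes to 1.2 kcal/mol. Just one of the two ways over the top was calculated.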